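I start with what sits on the reacting atoms in `CC(C)C(=O)[N:2]=[S@:6](C)[CH2:4][C:8](C)=[CH2:5]>>CC(C)C(=O)[N:2]([CH2:5][C:8](C)=[CH2:4])[S:6]C`. N2 carries an acyl group, a carbonyl with an isopropyl group behind it. S6 carries a methyl group and is joined to N2 by a double bond as drawn. C4 is a methylene between S6 and C8. C8 carries a methyl group and a double bond to the methylene end C5. So the allyl unit hangs on sulfur through C4. On the right side, that unit hangs on N2 through C5, and S6 stays on N2 with its methyl group.

I commit to the bond changes. The new bond C5-N2 forms and C4-S6 breaks. C8-C4 rises to a double bond, and C5-C8 and N2-S6 each drop to a single bond.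

As drawn, from left to right, this step is a [2,3] rearrangement of an allyl sulfilimine to an N-allyl sulfenamide.

What would one expect from these structures? The forecaster reasoned that the acyl group on N2 should pull on the nitrogen lone pair. It reasoned that this would weaken the nitrogen as a nucleophile and steady the reactant. The forecaster expected the acyl group to raise the barrier. The forecaster judged the sulfur-nitrogen bond of the reactant to be weak and charge-separated. It expected a downhill step from the loss of that charge separation and the gain of a strong carbon-nitrogen bond.

Now I need a height, so I fix my terms. The level is ωB97M-V/def2-TZVP//B3LYP-D3(BJ)/def2-SVP in the gas phase, the energies are given in electronic energy and a barrier is counted from the reactant at its lowest located minimum, unless something else is named.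

The calculation puts the saddle point at a barrier of 24.4 kcal/mol above the reactant at its lowest located minimum, in electronic energy at ωB97M-V/def2-TZVP//B3LYP-D3(BJ)/def2-SVP in the gas phase. The blind forecast of 22.0 kcal/mol for the barrier in electronic energy above the reactant at its lowest located minimum at ωB97M-V/def2-TZVP//B3LYP-D3(BJ)/def2-SVP in the gas phase came out 2.4 kcal/mol too low.

That is the bare electronic number, and I go on through the kinds of energy. Adding the vibrational ground state brings a barrier of 23.5 kcal/mol above the reactant at its lowest located minimum, in electronic energy with zero-point energy at ωB97M-V/def2-TZVP//B3LYP-D3(BJ)/def2-SVP in the gas phase. Next comes a barrier of 23.3 kcal/mol above the reactant at its lowest located minimum, in enthalpy at ωB97M-V/def2-TZVP//B3LYP-D3(BJ)/def2-SVP in the gas phase.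

The free energy of activation is the gap in free energy between the saddle point and the reactant, and it is the quantity that enters a rate.

The harmonic treatment gives a barrier of 24.7 kcal/mol above the reactant at its lowest located minimum, in free energy (harmonic, 1 atm) at ωB97M-V/def2-TZVP//B3LYP-D3(BJ)/def2-SVP in the gas phase. Changing the low modes and the standard state gives a barrier of 24.0 kcal/mol above the reactant at its lowest located minimum, in free energy (low modes after Grimme, 1 M) at ωB97M-V/def2-TZVP//B3LYP-D3(BJ)/def2-SVP in the gas phase.

Now I hold the structures still and change the method. Keeping the structures of the saddle point and of the minima on both sides as B3LYP-D3(BJ)/def2-SVP gave them, the barrier in electronic energy above the reactant at its lowest located minimum in the gas phase is 12.7 kcal/mol at B3LYP-D3(BJ)/def2-SVP, 15.0 kcal/mol at B3LYP/6-31G(d), 18.4 kcal/mol at M06-2X/6-31G(d), 21.0 kcal/mol at PBE0-D3(BJ)/def2-TZVP and 24.4 kcal/mol at ωB97M-V/def2-TZVP.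

Continuum media come last. The barrier, counted from the reactant at its lowest located minimum, rises by 1.2 kcal/mol on the way from the gas phase into the SMD (solvation model based on density) continuum model of toluene, at B3LYP-D3(BJ)/def2-SVP, in electronic energy, and the barrier, counted from the reactant at its lowest located minimum, rises by 3.0 kcal/mol on the way from the gas phase into the SMD (solvation model based on density) continuum model of acetonitrile, at B3LYP-D3(BJ)/def2-SVP, in electronic energy.

Where does the step lead? I find a reaction energy that comes to -20.9 kcal/mol between the reactant and the product, each at its lowest located minimum, in electronic energy at ωB97M-V/def2-TZVP//B3LYP-D3(BJ)/def2-SVP in the gas phase. The blind forecast of -30.0 kcal/mol for the reaction energy in electronic energy between the reactant and the product, each at its lowest located minimum at ωB97M-V/def2-TZVP//B3LYP-D3(BJ)/def2-SVP in the gas phase came out 9.1 kcal/mol too low. I note a reaction energy that comes to -15.9 kcal/mol between the minima at the two ends of the path, in electronic energy at ωB97M-V/def2-TZVP//B3LYP-D3(BJ)/def2-SVP in the gas phase.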